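The forecaster had the drawings of reactant and product in front of it, along with the list of bonds that change. It had no number of the calculation, neither an energy nor a distance. On the left stands `[CH2:8]=[CH:4][O:2][CH2:3][C:6](=[CH2:9])c1ccc(C(=O)OC)cc1`, and on the right stands `C=C(CCC=O)c1ccc(C(=O)OC)cc1`.

What do the drawings hold? A benzene ring carries an ester group and, para to it, C6. C6 is double-bonded to the methylene end C9 and single-bonded to C3. C3 is joined through O2 to the vinyl group made of C4 and C8. The chain C9, C6, C3, O2, C4, C8 counts six atoms, and its two ends are the atoms that become bonded. In the step C8-C9 forms and O2-C3 breaks. C4-O2 rises to a double bond, and C3-C6 rises to a double bond. C8-C4 drops to a single bond, and C6-C9 drops to a single bond.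

The step drawn here, read from left to right, is a Claisen-type [3,3]-sigmatropic rearrangement of an allyl vinyl or allyl aryl ether, sulfide or amine.

How high should the climb be? The forecaster reasoned from the barrier of an unactivated parent system. It reasoned that the aryl group on C6 would slightly lower that barrier by stabilising the allyl-like fragment. The forecaster expected the loss of entropy in gathering the flexible chain into a ring to raise the cost in free energy. It inferred a single figure from these two effects.

How long should the two bonds that form and break be at the saddle point? The forecaster reasoned that breaking of O2-C3 would run ahead of forming C8-C9. It reasoned, mistakenly, that the oxygen would stabilise positive character in the allylic fragment, when in fact the oxygen is leaving that fragment and draws electron density from it. It also reasoned that the forming carbonyl would gain stability. The forecaster pictured O2-C3 as stretched at the saddle point and C8-C9 as still long.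

Where on the path should the saddle point lie? The forecaster reasoned that bond breaking would have come a long way while bond making would lag. It expected an exothermic step with a strong carbonyl forming. The forecaster concluded that the transition state would be central.

Now the calculation, and the height of the barrier comes first. Energies are given in free energy (low modes after Grimme, 1 M) at ωB97M-V/def2-TZVP//B3LYP-D3(BJ)/def2-SVP in the gas phase, unless something else is named, and a barrier is counted from the minimum at the reactant end of the path. The barrier in free energy (low modes after Grimme, 1 M) above the minimum at the reactant end of the path in the gas phase, always with the saddle point and the minima on both sides as optimised at B3LYP-D3(BJ)/def2-SVP, comes to 24.6 kcal/mol at B3LYP-D3(BJ)/def2-SVP, 23.4 kcal/mol at B3LYP-D3(BJ)/def2-TZVP, 28.3 kcal/mol at M06-2X/6-311+G(d,p), 28.8 kcal/mol at M06-2X/6-31G(d) and 28.8 kcal/mol at ωB97M-V/def2-TZVP. The blind forecast of 27.0 kcal/mol for the barrier in free energy (low modes after Grimme, 1 M) above the minimum at the reactant end of the path at ωB97M-V/def2-TZVP//B3LYP-D3(BJ)/def2-SVP in the gas phase was 1.8 kcal/mol too low, which counts as a hit.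

Does the surrounding medium move this height? Going from the gas phase to a conductor-like polarizable continuum model of acetonitrile at B3LYP-D3(BJ)/def2-SVP, in electronic energy, moves the barrier, counted from the reactant at its lowest located minimum, by 0.9 kcal/mol, which counts as about the same. For a second medium, going from the gas phase to a conductor-like polarizable continuum model of toluene at B3LYP-D3(BJ)/def2-SVP, in electronic energy, moves the barrier, counted from the reactant at its lowest located minimum, by 0.4 kcal/mol, which counts as about the same.

What does the whole step deliver? For reactant and product the calculation arrives at a -18.8 kcal/mol reaction energy in free energy (low modes after Grimme, 1 M) between the minima at the two ends of the path at ωB97M-V/def2-TZVP//B3LYP-D3(BJ)/def2-SVP in the gas phase.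

Does the path pause anywhere on its way? Along the path the bonds change in one stage.

How long are the two bonds in question? The breaking bond starts as O2-C3 measuring 1.42 Å at the reactant end of the path. Next comes O2-C3 measuring 1.89 Å at the transition state. The forecast of 2.00 Å for O2-C3 was 0.11 Å too long, which counts as a hit. On the forming side stands C8-C9 measuring 2.31 Å. The forecast of 2.25 Å for C8-C9 was 0.06 Å too short, which counts as a hit. The path ends with C8-C9 measuring 1.54 Å at the product end of the path.

How far have the bonds come, then? The charges are IAO charges and the bond orders are of Wiberg's kind, in the IAO basis, at B3LYP-D3(BJ)/def2-SVP. The forming bond and the breaking bond show a bond order of 0.33 for C8-C9 at the transition state and a bond order of 0.46 for O2-C3. Another pair of bonds shows a bond order of 1.37 for C4-O2 and a bond order of 1.33 for C3-C6. The remaining pair shows a bond order of 1.52 for C8-C4 and a bond order of 1.49 for C6-C9. At the two atoms of the breaking bond, the calculation assigns O2 with a charge of -0.33 e at the reactant end of the path and C3 with a charge of -0.04 e. Next to these stand O2 with a charge of -0.42 e at the transition state and C3 with a charge of -0.12 e. C8-C9 has made 33% of its change in bond order, and O2-C3 has made 51% of its change in bond order. The two forming and breaking bonds have made 42% of their change in bond order on average. The blind forecast that the transition state would be central holds: the saddle point is central.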